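The forecaster could see the structures and the bonds that change, and it could see no number of the calculation. This is what stood in front of it: `N(=c1/sc(nn1C)-c1ccc(Cl)cc1)/c1cc(-c2no[c:4](n2)[O-:2])ccc1.[CH3:8][Cl:1]>>c1(=N\c2cc(ccc2)-c2no[c:4]([O:2][CH3:8])n2)/n(nc(-c2ccc(cc2)Cl)s1)C.[Cl-:1]`. In kind, the step is a substitution of halide by an aryloxide. The anion on the left I call the substrate, and the other reactant is the chloromethane. The substrate carries its formal charge on an exocyclic oxygen of a five-membered ring. That oxygen is O2, bonded to C4. The chloromethane has C8 bonded to Cl1. As drawn, O2-C8 forms and C8-Cl1 breaks.

I retell the forecaster's reasoning now. The forecaster reasoned that O2 was a poor nucleophile for an oxyanion. It reasoned that the negative charge was spread over O2 and the ring nitrogens. The forecaster thought the ring and the large conjugated framework would stabilise the anion further. It reasoned that O2 would have to localise charge to bond to C8. The neutral product should have lost the anion's delocalisation, so the forecaster expected no strong driving force. It expected the transition state to lie above the isolated molecules in electronic energy. The forecaster reasoned that joining two species into one would cost free energy. It judged that this cost would add to the electronic height to give the barrier. The forecaster pictured a fairly late transition state for so weak a nucleophile. It expected the carbon-chlorine bond to be clearly stretched. It expected the forming oxygen-carbon bond to be fairly short.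

Now I turn to the calculation. The source of both geometries and energies is a neural network potential named OrbMol v2. Barriers count from the isolated molecules, in gas-phase free energy (298 K, 1 atm, Grimme's treatment of low modes), unless said otherwise. I take the height now: the step has a barrier of 17.0 kcal/mol. The blind forecast of 21.0 kcal/mol for the barrier was 4.0 kcal/mol too high. A single starting conformer stands behind the barrier.

Next I look at the transition state itself. GFN2-xTB gave charges and Wiberg bond orders. I note O2-C8 with a bond order of 0.35 at the saddle point, C8-Cl1 with a bond order of 0.52 and C4-O2 with a bond order of 1.39. Around C8 the geometry shows an angle O2-C8-Cl1 of 177° at the saddle point. The substrate has given up charge at the transition state, and the chloromethane has taken up charge at the transition state.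

Now the lengths. The breaking bond I measure against C8-Cl1 at 1.81 Å in the path's first minimum. Next to it comes C8-Cl1 at 2.27 Å in the transition structure. The forecast of 2.22 Å for C8-Cl1 proved 0.05 Å too short. The forming bond has an O2-C8 distance of 1.47 Å at the product end as its reference. Against that stands O2-C8 at 1.99 Å at the saddle point. The guess of 1.96 Å for O2-C8 lay 0.03 Å too short. The potential approximates ωB97M-V with def2-TZVPD.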